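Start with the groups on the reacting atoms, as you see them drawn: `F[B-:2](F)([CH2:7][CH:5]=[CH2:4])[N+:9](C1OCCO1)=[CH2:3]>>F[B:2](F)[N:9](C1OCCO1)[CH2:3][CH2:4][CH:5]=[CH2:7]`. As drawn, from left to right, this step is a transfer of the allyl group from boron to the imine carbon within the adduct of an allylborane with an imine, over a ring of six, giving an aminoborane. What do you find at those atoms? B2 carries two fluorines, the allyl group through its methylene C7, and the bond to N9, and it has a formal minus charge. N9 has a formal plus charge. It bears a five-membered ring with two oxygens, joined through the carbon between those oxygens, and it is double-bonded to C3. C3 is a methylene with two hydrogens and nothing else on it, and C4, the other end of the allyl group, is a methylene too. Which bonds must you change? C4-C3 forms and C7-B2 breaks. C5-C7 rises to a double bond, while C4-C5 and N9-C3 each drop to a single bond. What is new in the product? N9 now bears a chain of four carbons, running from C3 and ending in the double bond C5-C7, and B2 holds only its two fluorines and N9, with both formal charges gone. Gas phase, electronic energies, barriers from the reactant at its lowest located minimum; the geometries come from B3LYP-D3(BJ)/def2-SVP. From B3LYP-D3(BJ)/def2-SVP to ωB97M-V/def2-TZVP this step's barrier goes from 3.9 kcal/mol to 6.9 kcal/mol: by +3.0 kcal/mol. That move has a median of +3.8 kcal/mol in its class (192 steps computed alike) and runs from +2.8 kcal/mol to +4.7 kcal/mol in eight of ten: this step lies inside that span. Take the barrier at B3LYP-D3(BJ)/def2-SVP of a next step computed alike and add the median of its class; the barrier at ωB97M-V/def2-TZVP should lie within 1.0 kcal/mol of that: of the steps counted, eight of ten or more bear that out. Taken as it is, this step's barrier at B3LYP-D3(BJ)/def2-SVP misses the one at ωB97M-V/def2-TZVP by 3.0 kcal/mol; counting the median in, the sum is 7.7 kcal/mol, the distance 0.8 kcal/mol: within the allowance. This step belongs to the 192 steps counted.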